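In `CCC[S:4][O:7][CH2:6][C:1]#[C:9]c1ccccc1>>CCC[S@:4](=[O:7])[C:9](c1ccccc1)=[C:1]=[CH2:6]`, the bond to be made is C9-S4 and the bond to be broken is C6-O7. The step drawn here, read from left to right, is a [2,3]-sigmatropic rearrangement of a propargylic sulfenate to an allenyl sulfoxide. The reactant, the sulfenate, is uncharged, and its reacting atoms lie in one open chain. A propyl group sits on S4, S4 is singly bonded to O7, and O7 is joined to the methylene carbon C6. C6 is attached to C1, and C1 is triply bonded to C9, which bears a phenyl group. Neither alkyne carbon carries a hydrogen. The product, the allenyl sulfoxide, is also uncharged. Its sulfur S4 bears the propyl group, the oxygen O7 and the new bond to C9, and it is drawn with a defined configuration. O7-S4 rises to a double bond, and O7 has lost its bond to carbon, being bonded to sulfur alone. C9, C1 and C6 make up the allene unit. C9-C1 is drawn as a double bond where the reactant has a triple bond, and C1-C6 rises to a double bond. C6 is now a terminal methylene group with two hydrogens, and C1 is the central allene carbon, bonded to these two carbons alone. The energies are electronic, in the gas phase; only the level of the energy changes: the geometries are those of B3LYP-D3(BJ)/def2-SVP; reaction energies are differences between the reactant and the product, each at its lowest located minimum. This step's reaction energy reads 7.1 kcal/mol at B3LYP-D3(BJ)/def2-SVP and -1.8 kcal/mol at ωB97M-V/def2-TZVP: a shift of -8.9 kcal/mol; the reaction energy's sign turns between the two levels. Within the class, over 89 counted steps, the shift has a median of -7.8 kcal/mol, eight of ten from -9.2 kcal/mol to -6.7 kcal/mol; this step is among those counted and lies inside that span. Given a further step of the class, take 7.8 kcal/mol off the value at B3LYP-D3(BJ)/def2-SVP, and the result estimates its reaction energy at ωB97M-V/def2-TZVP, give or take 1.4 kcal/mol, that span's farthest reach from its median; the margin tells how well the one level can stand in for the other in this class, not how accurate either is. On this step: 7.1 kcal/mol less 7.8 kcal/mol gives -0.7 kcal/mol; the value computed at ωB97M-V/def2-TZVP is -1.8 kcal/mol, a gap of 1.1 kcal/mol, inside the margin.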